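Where on its path does the saddle point of `c1coc([C:1]#[CH:5])c1.C[BH:6]C>>C[B:6](C)/[CH:5]=[CH:1]/c1ccco1` lie, and does this step go with its class?

Begin with the bonds that have to be made and broken. C5-B6 forms, C1-H6 forms and B6-H6 breaks, so two bonds form and one breaks. As drawn, from left to right, this step is a hydroboration of an alkyne by a free monomeric borane, boron and hydrogen adding to one side over four centres.

Now let us go through the drawing slowly, one molecule at a time. The molecule on the left is `[CH:5]#[C:1]c1ccco1`, and its reacting atoms are the two carbons of the triple bond, C1 and C5. C5 is the end of the chain: beside the triple bond it bears one hydrogen and nothing else. C1 bears no hydrogen. Its other neighbour is a carbon of the furan ring, and that ring carbon is bonded directly to the ring oxygen. The furan is a ring of five atoms, four carbons and one oxygen.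

The second molecule is `C[BH:6]C`. B6 holds two methyl groups and the hydrogen H6, and those three neighbours are all that it has as drawn.

Now follow the atoms across the arrow to `C[B:6](C)/[CH:5]=[CH:1]/c1ccco1`. B6 keeps both methyl groups and has C5 as its new neighbour. H6 leaves B6 and ends on C1. C5 keeps its own hydrogen, so in the product it is bonded to B6, to that hydrogen and to C1. C1 keeps the furan ring and now carries the former H6 as well. The link between C1 and C5, drawn triple on the left, is drawn double on the right. Boron therefore ends on the carbon at the end of the chain, and the hydrogen it gives up ends on the carbon next to the ring. In the product as drawn, B6 and the furan ring stand on opposite sides of that double bond, and B6 and H6 on the same side. The furan ring is drawn alike on both sides of the arrow.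

At B3LYP-D3(BJ)/def2-SVP in the gas phase: electronic energies, counted from the complex of the two partners; a bond's progress is the share made of its change in Wiberg bond order between the path's two ends. The barrier comes to 6.9 kcal/mol, the reaction energy to -54.0 kcal/mol. The saddle point in numbers: C5-B6 1.72 Å (bond order 0.62), C1-H6 1.87 Å (bond order 0.12) and B6-H6 1.26 Å (bond order 0.75). The 92 steps of its class, computed alike, have a median of 28% for how far the three forming and breaking bonds have come at the saddle point, and eight of ten lie between 21% and 34%; here it is 31% on the mean: this step lies inside that span. Of these steps the half with a reaction energy of -48.9 kcal/mol or under has its saddle points at a median of 26%, the other half at 29%: 3 points apart, the more downhill half the less far along, but step by step the tie is weak (a correlation of +0.27 between reaction energy and progress; under +0.50): in this class the two halves do not part clearly; this step is of the more downhill half. Over 167 classes computed alike the classes' saddle points lie at a median of 26% in the most downhill third of the classes, by their median reaction energies (-107.9 kcal/mol to -35.0 kcal/mol), of 39% in the middle third and of 51% in the third at the uphill end (-7.8 kcal/mol to +38.4 kcal/mol); this step's class, at -48.9 kcal/mol, stands in the first third; for related steps textbooks know this direction, the more downhill the earlier the saddle point, as the Hammond postulate. Eight of ten or more of the steps of this step's class keep within 7 points of its median; allow for as much on a next step of the class.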